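Study notes, structures to start with: `[H]/N=[CH:1]\[O:9][C:6](=O)[OH:3]>>O=[C:6]=[O:9].[H]/N=[CH:1]\[OH:3]`. C1 is an imine carbon: it carries one hydrogen, a double bond to a nitrogen that bears its own hydrogen, and a single bond to O9. C6 carries three oxygens: O9, the hydroxyl oxygen O3, and a doubly bonded oxygen with no label. Its class: steps of two public data sets, computed anew, in which bonds between the same elements form, break and change their order in the same pattern.

The reactant `[H]/N=[CH:1]\[O:9][C:6](=O)[OH:3]` is one neutral open-chain molecule, a monoester of carbonic acid, with O9 as the ester oxygen bridging C6 and C1. Two bonds break in this step: C1-O9 and C6-O3. One bond forms: C1-O3. C6-O9 rises to a double bond. At the saddle point the reacting atoms C1, O9, C6 and O3 form a ring of four atoms. O3 bears its hydrogen on both sides of the arrow, and C1 and the nitrogen keep theirs as well, so no hydrogen changes its atom. The carbon-nitrogen double bond is drawn double on both sides, and the unlabelled oxygen stays doubly bonded to C6. What is new: C6 comes off as carbon dioxide, `O=[C:6]=[O:9]`, now doubly bonded to O9, and formimidic acid, `[H]/N=[CH:1]\[OH:3]`, has a hydroxyl group on C1 in the place that O9 held. One molecule gives two, and no formal charge is drawn on either side.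

Both barriers are electronic energies in the gas phase, counted from the minimum at the reactant end of the path, on geometries from B3LYP-D3(BJ)/def2-SVP. The barrier of this step: 54.2 kcal/mol at M06-2X/def2-TZVP; 51.1 kcal/mol at ωB97M-V/def2-TZVP; the move, -3.1 kcal/mol. Its class, 112 steps computed alike, has a median of -3.6 kcal/mol for that change, with eight of ten from -5.0 kcal/mol to -2.8 kcal/mol: this step lies inside that span. What to allow for on a next step of this class computed alike: 1.4 kcal/mol around the barrier at M06-2X/def2-TZVP with the class's median added, as in eight of ten or more of these steps. This step's own sum, 50.6 kcal/mol, misses its barrier at ωB97M-V/def2-TZVP by 0.5 kcal/mol: within the allowance; without the median added the miss is 3.1 kcal/mol; this step is itself among the 112 steps counted.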